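Two bonds have to be made and one has to be broken in `CC(C(C)(C)N[CH3:3])=[N+:7]=[CH-:8]>>CC1=[N:7][CH2:8][CH2:3]NC1(C)C`: C8-H3 and C3-C8 form, and C3-H3 breaks. C8-N7 drops to a single bond in the same step.

Read along the reactant `[CH-:8]=[N+:7]=C(C)C(C)(C)N[CH3:3]` from its open end, the chain starts at C8, which bears one hydrogen and the formal negative charge. C8 is doubly bonded to N7, which bears the formal positive charge and is doubly bonded on its other side to a carbon with one methyl group. That carbon is joined to a second carbon with two methyl groups, and this second carbon carries the amine nitrogen. The nitrogen bears one hydrogen and one methyl group. The carbon of that methyl group is C3, with H3 as one of its three hydrogens.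

The product `CC1=[N:7][CH2:8][CH2:3]NC1(C)C` is neutral and contains a six-membered ring. Going round it, one meets N7, C8, C3, the amine nitrogen, the carbon with two methyl groups and the carbon with one methyl group, which stays doubly bonded to N7. C8 and C3 each bear two hydrogens there, and H3 is one of those on C8. One atom, C8, thus takes up both H3 and C3, while C3 stays attached to the amine nitrogen.

What the drawings leave open concerns the path. In how many stages does it run? Where in the stretch in which the bonds change does the transition state lie? How high is the barrier? And do the three bonds change together or one after the other?

Two conventions apply from here on. Unless something else is named, an energy here is an electronic energy at B3LYP-D3(BJ)/def2-SVP in the gas phase, and a barrier is counted from the minimum at the reactant end of the path. By bond order is meant the Wiberg bond order in the IAO basis, by charge the IAO charge.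

Turning to the path that the calculation traces, the path runs in one stage. The position of the saddle point comes next. The transition state comes at 54% of the stretch of the path in which the bonds change, and judged by how far the bond changes have come, the transition state is central.

At the transition state C3, C8 and H3 form a three-membered ring, and C8-N7 lies outside it. The distances to look at there are those from H3 to its two carbons and the one between the two carbons themselves. At 54% of the stretch of the path in which the bonds change the electronic energy at B3LYP-D3(BJ)/def2-SVP in the gas phase is 29.7 kcal/mol above the minimum at the reactant end of the path, with C8-H3 at 1.21 Å (bond order 0.61), C3-C8 at 2.30 Å (0.41), C3-H3 at 1.45 Å (0.32). The step carries a barrier in electronic energy above the minimum at the reactant end of the path at B3LYP-D3(BJ)/def2-SVP in the gas phase that comes to 29.7 kcal/mol. Beside it stands a barrier in electronic energy above the minimum at the reactant end of the path at ωB97M-V/def2-TZVP//B3LYP-D3(BJ)/def2-SVP in the gas phase that comes to 33.7 kcal/mol.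

The question of sequence can be put to each bond in turn. C8-H3 reaches half of its change at 49% of the stretch of the path in which the bonds change; C3-H3 reaches half of its change at 49% of that stretch; C3-C8 reaches half of its change at 60% of that stretch. The bonds can also be compared at the saddle point itself. At the transition state, C3-C8 is less advanced than C8-H3. C3-H3 and C8-H3 are about equally far along at the transition state, and C3-H3 is further along than C3-C8 at the transition state.

Next to look at is the point that closes the stretch. The atoms of interest there are again C8, C3 and H3. At 100% of the stretch of the path in which the bonds change the electronic energy at B3LYP-D3(BJ)/def2-SVP in the gas phase is 13.6 kcal/mol below the minimum at the reactant end of the path, with C8-H3 at 1.10 Å (bond order 0.94), C3-C8 at 2.00 Å (0.85), C3-H3 at 2.35 Å (0.00). The point at 100% of that stretch is not the path's end: its energy stands 33.3 kcal/mol above the minimum at the product end of the path. The calculation gives a reaction energy in electronic energy between the minima at the two ends of the path at B3LYP-D3(BJ)/def2-SVP in the gas phase that comes to -46.9 kcal/mol.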